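`C/[N:8]=[N+:6](\C)[N-:9]C.C[CH:4]=[CH2:5]`

The ring in which the bonds change has five atoms at the saddle point, N8, N6, N9, C4 and C5, and the reaction as drawn is `C/[N:8]=[N+:6](\C)[N-:9]C.C[CH:4]=[CH2:5]>>C[N:8]1[N:6](C)[N:9](C)[C@H:4](C)[CH2:5]1`.

As drawn, from left to right, this step is a 1,3-dipolar cycloaddition of an azimine to an alkene.

What are the two molecules? The azimine `C/[N:8]=[N+:6](\C)[N-:9]C` is a chain of three nitrogens, N8, N6 and N9, each carrying a methyl group. N8 is joined to N6 by a double bond, the middle atom N6 bears the formal positive charge, and N9 bears the formal negative charge. The alkene `[CH2:5]=[CH:4]C` has C5 as its methylene end, and C4 carries a methyl group and a hydrogen.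

Which bonds change? N8-C5 forms and N9-C4 forms. N8-N6 drops to a single bond, and C5-C4 drops to a single bond. The transition state is exo.

What is new in the product? The product `C[C@@H:4]1[CH2:5][N:8](C)[N:6](C)[N:9]1C` holds a new ring of three nitrogens and two carbons, in which no atom bears a formal charge and C4 is a stereocentre.

The two barriers told here count from the separated molecules; in this class two molecules meet at the saddle point; all at B3LYP-D3(BJ)/def2-SVP, geometries and harmonic frequencies too, as ideal gases at 298.15 K and 1 atm each. The Gibbs free energy of activation is the electronic barrier plus the changes in zero-point energy and thermal enthalpy, plus the entropy term, which is minus the temperature times the change in entropy. In free energy the barrier of this step reads 31.3 kcal/mol, in electronic energy 16.5 kcal/mol: they differ by the correction, +14.8 kcal/mol. +13.9 kcal/mol is the entropy term by itself: where two molecules moved and turned freely, one unit does so at the saddle point, and the rest has become vibration. Four in five of 198 counted steps of the class show a correction from +14.1 kcal/mol to +16.4 kcal/mol, median +15.4 kcal/mol; this step's correction lies inside that range. On a further step of the class add 15.4 kcal/mol to the electronic barrier and keep a margin of 1.3 kcal/mol: that held in at least four of five counted steps. Checked on this step itself: 31.9 kcal/mol from the rule, 31.3 kcal/mol from the calculation, a distance of 0.6 kcal/mol, inside the margin.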